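Take the bonds in `CC[Se:4]C.C1CC1[C:1](=[O:2])[O:3][OH:6]>>CC[Se@:4](C)=[O:6].C1CC1[C:1]([OH:2])=[O:3]`: Se4-O6 and H6-O2 form, while O6-H6 and O6-O3 break. Look at the carbonyl end as well: C1-O2 drops to a single bond, and O3-C1 rises to a double bond. So O6 passes from O3 to Se4, and H6 passes from O6 to O2. As drawn, from left to right, this step is an oxidation of a selenide to the selenoxide by a peracid.

Now you ask for the barrier of this step, and you meet a difficulty: one saddle point can be quoted as several numbers. Which kind of energy do you take? From which zero do you count? Let us fix a convention and then move away from it one item at a time. Here the level is ωB97M-V/def2-TZVP//B3LYP-D3(BJ)/def2-SVP in the gas phase, energies are told in electronic energy and a barrier is measured from the separated molecules, save where something else is named. The calculation gives a 12.9 kcal/mol barrier in electronic energy above the separated molecules at ωB97M-V/def2-TZVP//B3LYP-D3(BJ)/def2-SVP in the gas phase.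

What does zero-point energy do? The step has a 12.8 kcal/mol barrier in electronic energy with zero-point energy above the separated molecules at ωB97M-V/def2-TZVP//B3LYP-D3(BJ)/def2-SVP in the gas phase. And enthalpy? Here you find a 12.9 kcal/mol barrier in enthalpy above the separated molecules at ωB97M-V/def2-TZVP//B3LYP-D3(BJ)/def2-SVP in the gas phase. Now take the step to free energy. Going from electronic energy to free energy (harmonic, 1 atm) at B3LYP-D3(BJ)/def2-SVP in the gas phase raises the barrier, counted from the separated molecules, by 11.5 kcal/mol. The computed value is a 24.4 kcal/mol barrier in free energy (harmonic, 1 atm) above the separated molecules at ωB97M-V/def2-TZVP//B3LYP-D3(BJ)/def2-SVP in the gas phase.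

Next come the soft vibrations. The treatment after Grimme gives each vibration an entropy between that of a harmonic oscillator and that of a free rotor, and the softer the vibration, the closer to the rotor, while zero-point energy and enthalpy stay harmonic. With that treatment the step has a 25.6 kcal/mol barrier in free energy (low modes after Grimme, 1 atm) above the separated molecules at ωB97M-V/def2-TZVP//B3LYP-D3(BJ)/def2-SVP in the gas phase. What about the standard state? You then read a 23.7 kcal/mol barrier in free energy (low modes after Grimme, 1 M) above the separated molecules at ωB97M-V/def2-TZVP//B3LYP-D3(BJ)/def2-SVP in the gas phase, beside a 22.5 kcal/mol barrier in free energy (harmonic, 1 M) above the separated molecules at ωB97M-V/def2-TZVP//B3LYP-D3(BJ)/def2-SVP in the gas phase.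

One question is still open: where does the count start? Counted from the complex of the two partners the barrier in electronic energy at B3LYP-D3(BJ)/def2-SVP in the gas phase is 8.2 kcal/mol higher than counted from the separated molecules. The depth of the complex is no sharp number here: in a double-zeta basis close partners borrow each other's basis functions, and that lowers both the complex and the transition state by a few kcal/mol against the separated molecules. Count from the complex, and the saddle point stands at an 18.0 kcal/mol barrier in electronic energy above the complex of the two partners at ωB97M-V/def2-TZVP//B3LYP-D3(BJ)/def2-SVP in the gas phase. Keep that zero and turn to free energy: the step shows an 18.4 kcal/mol barrier in free energy (low modes after Grimme, 1 atm) above the complex of the two partners at ωB97M-V/def2-TZVP//B3LYP-D3(BJ)/def2-SVP in the gas phase.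

And where does the step lead? The path shows a -39.4 kcal/mol reaction energy in electronic energy between the minima at the two ends of the path at B3LYP-D3(BJ)/def2-SVP in the gas phase. It also shows a -41.4 kcal/mol reaction energy in electronic energy between the minima at the two ends of the path at ωB97M-V/def2-TZVP//B3LYP-D3(BJ)/def2-SVP in the gas phase.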